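`C[C:5](=[CH2:2])[CH2:3][O:4][S@@:7](=O)C(F)(F)F`

The ring in which the bonds change has five atoms at the saddle point, C2, C5, C3, O4 and S7, and the reaction around it is drawn as `C[C:5](=[CH2:2])[CH2:3][O:4][S@@:7](=O)C(F)(F)F>>C[C:5]([CH2:2][S:7](=O)(C(F)(F)F)=[O:4])=[CH2:3]`.

The step drawn here, read from left to right, is a [2,3] rearrangement of an allyl sulfinate to an allyl sulfone.

Read from the structures, the reactant has its oxygen O4 bonded to the methylene carbon C3 and to the sulfur S7, while C5 holds a double bond to the other methylene end, C2. The new bond is C2-S7, and C3-O4 breaks. In the drawing, C5-C3 rises to a double bond, C2-C5 drops to a single bond, and O4-S7 rises to a double bond. The sulfur bears the trifluoromethyl group and its second oxygen on both sides of the arrow, and a methyl group stays on C5.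

Where do the geometries come from? The saddle point and the minima on both sides were optimised at B3LYP-D3(BJ)/def2-SVP in the gas phase, and each further level here is a single point on those geometries.

How high is the barrier at the geometry's own level, and what does each further level do to it? Does the product end above or below the reactant at each of them?

Unless the sentence names something else, read every energy as electronic energy at B3LYP-D3(BJ)/def2-SVP in the gas phase and every barrier as measured from the reactant at its lowest located minimum.

The shifts come first, and the opening level shares its basis set with the geometry's own. With B3LYP-D3(BJ)/def2-SVP as the reference, B3LYP/def2-SVP//B3LYP-D3(BJ)/def2-SVP moves the barrier, counted from the reactant at its lowest located minimum, by no more than 1.0 kcal/mol, in electronic energy in the gas phase: the two values count as about the same.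

The two remaining levels share a basis set of their own, and the next of them also brings a different functional. With B3LYP-D3(BJ)/def2-SVP as the reference, M06-2X/def2-TZVP//B3LYP-D3(BJ)/def2-SVP gives a barrier, counted from the reactant at its lowest located minimum, that is 2.0 kcal/mol higher, in electronic energy in the gas phase.

The last level keeps that basis set and has a functional of its own. With B3LYP-D3(BJ)/def2-SVP as the reference, PBE0-D3(BJ)/def2-TZVP//B3LYP-D3(BJ)/def2-SVP gives a barrier, counted from the reactant at its lowest located minimum, that is 6.0 kcal/mol lower, in electronic energy in the gas phase.

What are the barriers themselves? The geometry's own level heads the list, and the others stand in the same order as above. Keeping the structures of the saddle point and of the minima on both sides as B3LYP-D3(BJ)/def2-SVP gave them, the barrier in electronic energy above the reactant at its lowest located minimum in the gas phase is 36.5 kcal/mol at B3LYP-D3(BJ)/def2-SVP, 37.5 kcal/mol at B3LYP/def2-SVP, 38.5 kcal/mol at M06-2X/def2-TZVP and 30.5 kcal/mol at PBE0-D3(BJ)/def2-TZVP.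

What separates the two ends of the step in energy? The calculation arrives at a reaction energy that comes to 4.8 kcal/mol in electronic energy between the reactant and the product, each at its lowest located minimum at B3LYP-D3(BJ)/def2-SVP in the gas phase.

Beside it stands a reaction energy that comes to 6.3 kcal/mol in electronic energy between the reactant and the product, each at its lowest located minimum at B3LYP/def2-SVP//B3LYP-D3(BJ)/def2-SVP in the gas phase.

Next comes a reaction energy that comes to -5.9 kcal/mol in electronic energy between the reactant and the product, each at its lowest located minimum at M06-2X/def2-TZVP//B3LYP-D3(BJ)/def2-SVP in the gas phase.

The series closes with a reaction energy that comes to -11.6 kcal/mol in electronic energy between the reactant and the product, each at its lowest located minimum at PBE0-D3(BJ)/def2-TZVP//B3LYP-D3(BJ)/def2-SVP in the gas phase.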